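Question: for the addition of `[CH2:3]=[N+:1]=[N-:5]` to `C/[CH:7]=[CH:8]/B(OC)OC`, follow the changing bonds along the reaction path and state where the barrier stands and in what order the new bonds close.

The bonds change within a ring of five atoms: C3, N1 and N5 from the first molecule, C7 and C8 from the second. In `[CH2:3]=[N+:1]=[N-:5]` the three atoms stand in a row, with C3 as a methylene end, N1 in the middle bearing the formal positive charge, and N5 at the other end bearing the formal negative charge. In `COB(OC)/[CH:8]=[CH:7]/C` the double bond joins C8, which carries the boron with its two methoxy groups, to C7, which carries the methyl group. The product `COB(OC)[C@@H:8]1[CH2:3][N:1]=[N:5][C@H:7]1C` contains a ring of five members in which every one of these atoms has a place.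

Reading the two sides against each other gives the list of changes. C3-C8 forms. N5-C7 forms. C3-N1 drops to a single bond, and C8-C7 drops to a single bond. The two nitrogen atoms stay joined, and in the product they are drawn with a double bond and carry no formal charges. The methyl group on C7 and the boron group on C8 remain where they were.

Three things are open. How long are the two new bonds at a point on the way up, and what does the energy amount to there? How high is the barrier? Do the two new bonds close one by one or as a pair?

Two conventions come ahead of any number. Throughout, charges are IAO charges and bond orders are Wiberg bond orders in the IAO basis. Also, energies are given in electronic energy at B3LYP-D3(BJ)/def2-SVP in the gas phase, unless something else is named, and a barrier is counted from the complex of the two partners.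

The place to look on the climb is the pair of gaps between the ends of the three-atom row and the two alkene carbons. In the computed path, 26% into the stretch of the path in which the bonds change, the electronic energy at B3LYP-D3(BJ)/def2-SVP in the gas phase stands at 14.4 kcal/mol above the complex of the two partners; C3-C8 is 2.45 Å long (bond order 0.17), N5-C7 is 2.31 Å long (0.20).

Next comes the top of the profile. The calculation finds a barrier in electronic energy above the complex of the two partners at B3LYP-D3(BJ)/def2-SVP in the gas phase that comes to 16.7 kcal/mol. A single-point energy on the same geometries yields a barrier in electronic energy above the complex of the two partners at ωB97M-V/def2-TZVP//B3LYP-D3(BJ)/def2-SVP in the gas phase that comes to 18.9 kcal/mol.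

The order of the two ring closures is the remaining question about the mechanism. On this point, along the path N5-C7 and C3-C8 change together.

What is left is the product end, where the same two distances are read again alongside the energy. There, 98% into the stretch of the path in which the bonds change, the electronic energy at B3LYP-D3(BJ)/def2-SVP in the gas phase stands at 19.4 kcal/mol below the complex of the two partners; C3-C8 is 1.63 Å long (bond order 0.92), N5-C7 is 1.61 Å long (0.90).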